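How high is the climb from these two molecules to the ring they make? The reaction as drawn is `Fc1c(F)c(F)c([C:5]#[N+:6][CH2-:3])c(F)c1F.[CH2:7]=[O:1]>>Fc1c(F)c(F)c([C:5]2=[N:6][CH2:3][O:1][CH2:7]2)c(F)c1F`.

The step drawn here, read from left to right, is a 1,3-dipolar cycloaddition of a nitrile ylide to a carbonyl group.

Partner A is `[CH2-:3][N+:6]#[C:5]c1c(F)c(F)c(F)c(F)c1F`, which bears C3, C5 and N6, and partner B is `[CH2:7]=[O:1]`, which bears O1 and C7.

Start with what the drawing tells us. In partner A, C5 carries a benzene ring with five fluorines on it and is triple-bonded to N6, which has a positive formal charge. N6 is joined to C3, a methylene end with a negative formal charge. Partner B is plain: C7 carries two hydrogens and is double-bonded to O1. The product holds a five-membered ring with one nitrogen and one oxygen in it. Two bonds form, C5-C7 and C3-O1. C7-O1 drops to a single bond, and C5-N6 drops from a triple to a double bond.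

That leaves open questions for anyone planning to make this ring. The two carbon ends of partner A are dressed differently, with the fluorinated ring on one and two hydrogens on the other: how do the two new bonds compare at the saddle point? Which partner hands over electrons? What does it cost to bend each one into shape?

Start at the saddle point, where the calculation has lengths of 2.13 Å for C5-C7 and 2.41 Å for C3-O1 at the transition state. The finished ring has a C5-C7 distance of 1.53 Å at the product end of the path and a C3-O1 distance of 1.42 Å.

By bond order is meant the Wiberg bond order in the IAO basis, by charge the IAO charge, at B3LYP-D3(BJ)/def2-SVP. Which new bond has come further? The bond order of C3-O1 at the transition state, 0.17, is smaller than that of C5-C7, 0.37. Measured against the finished ring, C5-C7 has covered 30% of the way to its product bond order at the transition state, and C3-O1 has covered 15% of the way to its product bond order. On average the two forming bonds stand at 23% of their change in bond order. The pair comes with a synchronicity of 0.65 at the transition state.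

What about the bonds already there, C7-O1 and C3-N6? The optimised structure has a bond order of 1.65 for C7-O1 at the transition state and a bond order of 1.60 for C3-N6. Where does that put this point between the two ends of the step? The saddle point is early, and along the path the bonds change in one stage.

Now for electrons and energy. Unless the sentence names something else, read every energy as free energy (harmonic, 1 atm) at ωB97M-V/def2-TZVP on geometries from B3LYP-D3(BJ)/def2-SVP in the gas phase and every barrier as measured from the complex of the two partners.

Which way do the electrons run? Partner A has given up 0.25 e of charge at the transition state, and partner B has taken up 0.25 e of charge at the transition state. Turning to the frontier orbitals of the separate partners, the gap from the HOMO of partner A to the LUMO of partner B at B3LYP-D3(BJ)/def2-SVP, 4.6 eV, is smaller than the gap from the HOMO of partner B to the LUMO of partner A at B3LYP-D3(BJ)/def2-SVP, 5.2 eV.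

Next comes the price of bending. The electronic distortion energy of partner A at B3LYP-D3(BJ)/def2-SVP in the gas phase, 9.3 kcal/mol, is larger than that of partner B, 4.5 kcal/mol. Once bent, the partners meet with an electronic interaction energy of -18.6 kcal/mol between the two distorted partners at the transition state at B3LYP-D3(BJ)/def2-SVP in the gas phase.

How high, then, is the climb? The calculation arrives at a 5.5 kcal/mol barrier in free energy (harmonic, 1 atm) above the complex of the two partners at ωB97M-V/def2-TZVP//B3LYP-D3(BJ)/def2-SVP in the gas phase.

And where does the step end? The ring comes with a reaction energy that comes to -51.8 kcal/mol in free energy (harmonic, 1 atm) between the minima at the two ends of the path at ωB97M-V/def2-TZVP//B3LYP-D3(BJ)/def2-SVP in the gas phase.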